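Read the groups at the reacting atoms straight off the drawing: `C[N-:9][N+:7]#[C:3]C(F)(F)F.N#C/[CH:8]=[CH:6]\C#N>>C[N:9]1[N:7]=[C:3](C(F)(F)F)[C@@H:8](C#N)[C@H:6]1C#N`

As drawn, from left to right, this step is a 1,3-dipolar cycloaddition of a nitrile imine to an alkene.

On the left, the open-chain molecule `C[N-:9][N+:7]#[C:3]C(F)(F)F` carries a trifluoromethyl group on its carbon end, C3, and a methyl group on its nitrogen end, N9. N9 holds the formal negative charge, and the central atom N7 holds the formal positive charge and is triple-bonded to C3. Its partner `N#C/[CH:8]=[CH:6]\C#N` is a small alkene: C8 and C6 share the double bond, each carries one hydrogen and one cyano group, and the two cyano groups are drawn on the same side of it.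

On the right stands one molecule, `C[N:9]1[N:7]=[C:3](C(F)(F)F)[C@@H:8](C#N)[C@H:6]1C#N`, with a five-membered ring of two nitrogens and three carbons. Two bonds are new: C3-C8 forms, joining the carbon with the trifluoromethyl group to one alkene carbon, and N9-C6 forms, joining the nitrogen with the methyl group to the other. No link between two atoms disappears from the drawing, but C8-C6 drops to a single bond. The triple bond at C3 is drawn as a double bond in the product, and the two formal charges are gone. C8 and C6 are now stereocentres, each drawn with a defined configuration.

In this class two molecules become one; the geometries, the harmonic frequencies and the energies all come from one level, B3LYP-D3(BJ)/def2-SVP in the gas phase; each reaction energy is the difference between the separate, relaxed molecules of the two sides: what the product side has, less what the reactant side has. A correction of +4.3 kcal/mol leads from this step's reaction energy of -59.8 kcal/mol in electronic energy to -55.5 kcal/mol with zero-point energy. Every vibration keeps some energy even at absolute zero, its zero-point energy; one molecule made from two has more vibrations than the two had together. Whatever the class, over 22,029 computed steps in which two molecules become one, the largest with 28 non-hydrogen atoms, around a median of +4.5 kcal/mol, four in five of the corrections lie from +3.4 kcal/mol to +5.6 kcal/mol; where no class is known, add 4.5 kcal/mol to the electronic reaction energy and keep a margin of 1.1 kcal/mol. That margin comes from the classes counted, most of them cycloadditions, and holds less often outside them. For the 324 steps counted in this class alone the correction has a median of +5.7 kcal/mol and spans +4.5 kcal/mol to +6.3 kcal/mol in four cases of five; the step told here stands under that range. On a further step of the class the estimate of the reaction energy with zero-point energy is its electronic reaction energy plus 5.7 kcal/mol, give or take 1.2 kcal/mol (how far that range reaches from its median); what the margin covers is the correction's spread, not the error of a reaction energy. Here the rule by the count of molecules yields -55.3 kcal/mol and the calculation -55.5 kcal/mol: a gap of 0.2 kcal/mol, inside that rule's margin of 1.1 kcal/mol. Worked with the class's median, -59.8 kcal/mol plus 5.7 kcal/mol comes to -54.1 kcal/mol, 1.4 kcal/mol from the computed -55.5 kcal/mol, outside the class's margin of 1.2 kcal/mol; of the two the rule by the count of molecules lands nearer.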